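`CC[C:1](=[O:9])/[C:3](C(F)F)=[C:8](/C)[O:2][C:4](C)=O>>CC/[C:1]([O:9][C:4](C)=O)=[C:3](\C(F)F)[C:8](C)=[O:2]`

`CCO/[C:3]([C:1](CC)=[O:9])=[C:8](\C)[O:2][C:4](C)=O>>CCO/[C:3](=[C:1](\CC)[O:9][C:4](C)=O)[C:8](C)=[O:2]`

Read from left to right, both reactions drawn here are of one class: each is a 1,5-shift of an acyl group between the two oxygens of an enol ester of a 1,3-dicarbonyl compound.

One group separates the two structures: the difluoromethyl member carries a difluoromethyl group on C3, and the ethoxy member carries an ethoxy group on that same carbon. Each reactant is an enol ester. C3 is double-bonded to C8, which bears a methyl group and the ester oxygen O2, and O2 is bonded to the acetyl carbon C4. C3 is also bonded to the ketone carbon C1, which bears an ethyl group and the carbonyl oxygen O9. In both reactions the acetyl group leaves O2 and attaches at O9: the O9-C4 bond forms and the O2-C4 bond breaks. The drawn bonds between the two oxygens shift as well. C1-C3 and C8-O2 each rise to a double bond, while O9-C1 and C3-C8 each drop to a single bond. The varied group stands on C3, the central atom of the chain O9, C1, C3, C8, O2. C3 keeps its three neighbours and lies next to C1 and C8, two bonds from each reacting oxygen. Each product is again an enol ester: C1 carries the acetyl group through O9, and C8, with its methyl group, is now a ketone carbon.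

The zero of both barriers is the reactant at its lowest located minimum; all barriers here come from one level, B3LYP-D3(BJ)/def2-SVP, in the gas phase; which barrier is the lower is said only for gaps over 1.0 kcal/mol; both kinds of energy are computed on one set of geometries, optimised at B3LYP-D3(BJ)/def2-SVP, with the harmonic frequencies from there; 298.15 K and 1 atm, ideal gas, are the conditions of the free energies.

The difluoromethyl member comes to a barrier of 11.2 kcal/mol in electronic energy, the ethoxy member to one of 14.0 kcal/mol; between the two lies a gap of 2.8 kcal/mol, the difluoromethyl member being the lower.

In free energy the calculation gives 11.7 kcal/mol for the difluoromethyl member and 16.0 kcal/mol for the ethoxy member; the difluoromethyl member's is the lower by 4.3 kcal/mol.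

The barriers move by +0.5 kcal/mol for the difluoromethyl member and by +2.0 kcal/mol for the ethoxy member between electronic energy and free energy; the gap between the two, counted as the ethoxy member's barrier less the difluoromethyl member's, changes from +2.8 kcal/mol to +4.3 kcal/mol, by 1.5 kcal/mol.

Over 311 counted pairs, made of 235 reactions of this class, by size, the median move is 0.6 kcal/mol for a barrier and 0.4 kcal/mol for a gap, and eight gaps of ten move by 0.7 kcal/mol or less; where the gap is called in electronic energy, in 175 pairs, the order holds in free energy in 148, turns in none and is too close to call in 27; the count takes in this pair too.

Turning to a further pair of the class, what the gap is in electronic energy serves as the estimate in free energy, and eight of ten stay within 0.7 kcal/mol of that; a barrier by itself moves by 0.6 kcal/mol in the median, more than a gap (0.4 kcal/mol) but less than twice as far; none of these numbers says how accurate the harmonic treatment is.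

With 1.5 kcal/mol, the move of this pair's gap lies beyond the allowance of 0.7 kcal/mol; the pair's order holds: the difluoromethyl member has the lower barrier in electronic energy and in free energy.

How often such an estimate holds was counted on some computed cases of the class; for further cases it may hold less often.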